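What can I read off this step before any reaction energy comes into it?

Look at the reacting atoms, and at what each one carries, in the step as drawn: `C[C:9](Cl)=[C:4]=O.C1C[CH:2]=[CH:3]1>>C[C@:9]1(Cl)[C:4](=O)[C@@H:3]2CC[C@H:2]12`.

The step drawn here, read from left to right, is a [2+2] cycloaddition of a ketene with an alkene to a cyclobutanone.

The ketene is `C[C:9](Cl)=[C:4]=O`: C9 bears a methyl group and a chlorine atom, and C4 bears the oxygen. The alkene is `[CH:2]1=[CH:3]CC1`, a four-membered ring whose double bond joins C2 and C3; each of these two carbons bears one hydrogen and has a methylene group as its ring neighbour. The product side holds one molecule, the cyclobutanone `C[C@:9]1(Cl)[C:4](=O)[C@@H:3]2CC[C@@H:2]21`, in which two four-membered rings share C3-C2, and the new ring contains C9, C4, C3 and C2. Two bonds are new: C9-C2 forms and C4-C3 forms. C9-C4 drops to a single bond, and C3-C2 drops to a single bond. The product is drawn with a defined configuration at each of C9, C3 and C2.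

Each reaction energy is the difference between the separate, relaxed molecules of the two sides: what the product side has, less what the reactant side has; everything here is at B3LYP-D3(BJ)/def2-SVP in the gas phase, the geometries and harmonic frequencies too; in this class two molecules become one. A correction of +3.8 kcal/mol leads from this step's reaction energy of -39.1 kcal/mol in electronic energy to -35.3 kcal/mol with zero-point energy. Every vibration keeps some energy even at absolute zero, its zero-point energy; one molecule made from two has more vibrations than the two had together. Leaving the class aside and counting all 22,029 computed steps in which two molecules become one, none larger than 28 non-hydrogen atoms, the correction has a median of +4.5 kcal/mol, and four in five lie between +3.4 kcal/mol and +5.6 kcal/mol; for a similar step of a class not counted here: add 4.5 kcal/mol to its electronic reaction energy; margin 1.1 kcal/mol. That count is mostly of cycloadditions, though, and a whole class of any kind can lie outside its margin. In this one class 85 steps are counted: median correction +4.1 kcal/mol, four fifths of them between +3.5 kcal/mol and +5.0 kcal/mol; this step's own correction lies inside that range. The finer rule puts the reaction energy with zero-point energy of a further step of the class at its electronic reaction energy plus 4.1 kcal/mol, margin 0.9 kcal/mol, as far as that range reaches from the median; such a margin covers the correction alone and says nothing of how accurate either reaction energy is. On this step the coarser rule gives -34.6 kcal/mol against -35.3 kcal/mol computed: 0.7 kcal/mol apart, inside the coarser rule's margin of 1.1 kcal/mol. With the class's median instead, -39.1 kcal/mol plus 4.1 kcal/mol makes -35.0 kcal/mol, 0.3 kcal/mol away from the computed -35.3 kcal/mol, inside the class's margin of 0.9 kcal/mol; of the two the class's rule lands nearer.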